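A: Take the four partners as drawn: `C/[C:6](N)=[C:3](/C)[C:4](=[O:5])O`, `C[C:4](=[O:5])/[C:3](C)=[C:6](\C)N`, `C/[C:6](N)=[C:3](/C)[C:4](N)=[O:5]` and `C/[C:6](N)=[C:3](/C)[CH:4]=[O:5]`. Each has an amino group and a methyl group on C6, a methyl group on C3, and O5 doubly bonded to C4.

B: Where does the variation sit?

A: On C4 itself, the carbon that carries O5 and is bonded to C3. The hydroxy member has a hydroxy group there, the methyl member a methyl group, the amino member an amino group, and the hydrogen member a bare hydrogen.

B: And what happens to these atoms?

A: C6-O5 forms as the new bond. C3-C6 drops to a single bond, C4-O5 drops to a single bond, and C3-C4 rises to a double bond. For the hydroxy member the whole step is `C/[C:3]([C:4](O)=[O:5])=[C:6](/C)N>>C[C:3]1=[C:4](O)[O:5][C:6]1(C)N`.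

B: What shape does that give?

A: At the transition state the reacting atoms form a ring of four atoms. Each drawn product, such as `C[C:3]1=[C:4](O)[O:5][C:6]1(C)N`, holds a ring of C3, C4, O5 and C6, and the varied group stays on C4 as a ring substituent.

B: How would you group the members from the drawings alone?

A: By the atom bonded to C4. The hydroxy and amino members attach C4 to an oxygen and a nitrogen, and the methyl and hydrogen members attach it to a carbon and a hydrogen.

B: What would one expect from that?

A: The forecaster reasoned that the group on C4 would set how nucleophilic O5 is and how much double-bond character C4-O5 has. It reasoned that the amino group would donate strongly into the carbonyl and leave O5 with the most negative character. It thought that the amino group would also give a well conjugated product. The hydroxy group was expected to do the same less strongly. The forecaster judged that the methyl group would donate only weakly but would still raise the electron density on O5 relative to hydrogen. The forecaster concluded that the hydrogen member would have the least nucleophilic oxygen and no donor to help. Barriers should therefore rise from amino through hydroxy and methyl to hydrogen.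

B: Then to the calculation. Where do the barriers stand?

A: First the convention: energies are given in electronic energy at ωB97M-V/def2-TZVP//B3LYP-D3(BJ)/def2-SVP in the gas phase, unless something else is named, and a barrier is counted from the minimum at the reactant end of the path. The blind forecast that the barriers would rise in the order the amino member, the hydroxy member, the methyl member and the hydrogen member does not hold: in rising order of the barrier in electronic energy above the minimum at the reactant end of the path at ωB97M-V/def2-TZVP//B3LYP-D3(BJ)/def2-SVP in the gas phase: the methyl member, 33.2 kcal/mol; the hydrogen member, 35.2 kcal/mol; the amino member, 39.0 kcal/mol; the hydroxy member, 41.8 kcal/mol. Those four barriers cover a range of 8.6 kcal/mol between the lowest and the highest value of the barrier in electronic energy above the minimum at the reactant end of the path at ωB97M-V/def2-TZVP//B3LYP-D3(BJ)/def2-SVP in the gas phase in the series.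

B: Next, the reaction energy. Where do the four members stand?

A: In rising order of the reaction energy in electronic energy between the minima at the two ends of the path at ωB97M-V/def2-TZVP//B3LYP-D3(BJ)/def2-SVP in the gas phase: the methyl member, 21.2 kcal/mol; the hydrogen member, 23.9 kcal/mol; the amino member, 32.3 kcal/mol; the hydroxy member, 38.2 kcal/mol.

B: Does the reaction energy go along with the barrier here?

A: Among the four members, the reaction energy between the minima at the two ends of the path rises with the barrier in electronic energy above the minimum at the reactant end of the path at ωB97M-V/def2-TZVP//B3LYP-D3(BJ)/def2-SVP in the gas phase.

B: Turn now to the new bond.

A: Bond orders are Wiberg bond orders in the IAO basis, at B3LYP-D3(BJ)/def2-SVP.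

B: How far has C6-O5 come at the transition state?

A: In rising order of the share of its change in bond order that C6-O5 has made at the transition state: the methyl member, 36%, and the hydrogen member, 37%, about the same; the amino member, 50%; the hydroxy member, 59%.

B: Where does each saddle point sit on the path?

A: The transition state of the methyl member is early, and the transition state of the hydrogen member is early. The transition state of the amino member is central, and the transition state of the hydroxy member is central.

B: Does the share of change in C6-O5 go along with the barrier here?

A: Among the four members, in every pair that differs in both, the lower barrier in electronic energy above the minimum at the reactant end of the path at ωB97M-V/def2-TZVP//B3LYP-D3(BJ)/def2-SVP in the gas phase goes with the smaller share of its change in bond order that C6-O5 has made at the transition state; in one further pair the barrier differs though that share does not.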